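The groups at the reacting atoms can be read off the drawing of `Fc1ccc([N:7]=[N+:1]=[N-:6])cc1.C[C:3]#[C:2]Br>>C[c:3]1[n:7](-c2ccc(F)cc2)[n:1][n:6][c:2]1Br`.

The step drawn here, read from left to right, is a 1,3-dipolar cycloaddition of an azide to an alkyne.

The azide is a chain of three nitrogens, N7, N1 and N6, with a fluorophenyl ring bonded to N7 and the fluorine para to that attachment. The formal positive charge stands on the middle atom, N1, and the formal negative charge on the end atom, N6. The alkyne is a short chain with a triple bond between C3 and C2. A methyl group sits on C3 and a bromine atom on C2, and neither alkyne carbon bears hydrogen. Two bonds form: N7-C3 joins the nitrogen that bears the fluorophenyl ring to the carbon that bears the methyl group, and N6-C2 joins the end nitrogen to the carbon that bears the bromine. The product is a five-membered ring of three nitrogens and two carbons, with no formal charges. In that ring, the methyl group and the fluorophenyl ring stand on the neighbouring atoms C3 and N7.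

A barrier is counted from the separated molecules; every barrier here is an electronic energy at B3LYP-D3(BJ)/def2-SVP; a solvent model enters by single points alone, on the geometries optimised in the gas phase. This step's barrier is 17.1 kcal/mol in a conductor-like polarizable continuum model of acetonitrile and 15.9 kcal/mol in the SMD (solvation model based on density) continuum model of acetonitrile: the change of model shifts the barrier by -1.2 kcal/mol. Looking at all 465 counted steps of this class, the shift of the barrier has -1.1 kcal/mol as its median and -1.3 kcal/mol to -0.8 kcal/mol as the span of eight in ten; this step is one of the counted; it lies within that span. With a further step of the class in view, take 1.1 kcal/mol off the value in the conductor-like model of acetonitrile, and the result estimates that step's barrier in the SMD model of acetonitrile; the margin that goes with the estimate is 0.3 kcal/mol (so far does the span reach from its median); the margin is as wide as the shift scatters in the class and says nothing of a model's accuracy. Carried out on this step, the rule gives 17.1 kcal/mol less 1.1 kcal/mol, that is 16.0 kcal/mol; in the SMD model of acetonitrile the calculation finds 15.9 kcal/mol, and that leaves 0.1 kcal/mol, inside the margin; the barrier in the conductor-like model of acetonitrile, left as it is, lies 1.2 kcal/mol from the value computed in the SMD model of acetonitrile.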